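In `C/[CH:1]=[CH:8]\[O:7][CH2:5][CH:6]=[CH2:2]` an oxygen atom, O7, links two three-carbon units. On one side it is bonded to the vinylic carbon C8, whose partner C1 carries a methyl group. On the other side it is bonded to the methylene carbon C5, which is joined to C6 and, through it, to the terminal methylene carbon C2. In the product `C[C@H:1]([CH2:2][CH:6]=[CH2:5])[CH:8]=[O:7]` the methyl-bearing C1 is a stereocentre attached to C2, and C8 and O7 make up an aldehyde group. Reading one drawing against the other, C1-C2 forms and O7-C5 breaks. C8-O7 rises to a double bond, as does C5-C6. C1-C8 drops to a single bond, and so does C6-C2. All six reacting atoms take part, and at the saddle point they form a ring of six atoms in a boat shape.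

How high is the barrier of this step, and how does the number move when the same stationary points are evaluated at another level? For what comes next, the level is B3LYP-D3(BJ)/def2-SVP in the gas phase and the energies are given in electronic energy, unless something else is named; a barrier is counted from the reactant at its lowest located minimum. At the geometry's own level the calculation gives a barrier in electronic energy above the reactant at its lowest located minimum at B3LYP-D3(BJ)/def2-SVP in the gas phase that comes to 30.4 kcal/mol. The accompanying change between the two sides is a reaction energy in electronic energy between the separate, relaxed molecules of the two sides at B3LYP-D3(BJ)/def2-SVP in the gas phase that comes to -17.4 kcal/mol.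

What does the change of basis set alone do? The calculation gives a barrier in electronic energy above the reactant at its lowest located minimum at B3LYP-D3(BJ)/def2-TZVP//B3LYP-D3(BJ)/def2-SVP in the gas phase that comes to 28.7 kcal/mol; set against B3LYP-D3(BJ)/def2-SVP, B3LYP-D3(BJ)/def2-TZVP//B3LYP-D3(BJ)/def2-SVP lowers the barrier, counted from the reactant at its lowest located minimum, by 1.7 kcal/mol, both in electronic energy in the gas phase. The next level in the triple-zeta group yields a barrier in electronic energy above the reactant at its lowest located minimum at PBE0-D3(BJ)/def2-TZVP//B3LYP-D3(BJ)/def2-SVP in the gas phase that comes to 32.6 kcal/mol, and set against B3LYP-D3(BJ)/def2-SVP, PBE0-D3(BJ)/def2-TZVP//B3LYP-D3(BJ)/def2-SVP raises the barrier, counted from the reactant at its lowest located minimum, by 2.2 kcal/mol, both in electronic energy in the gas phase. The third of that group gives a barrier in electronic energy above the reactant at its lowest located minimum at ωB97X-D/def2-TZVP//B3LYP-D3(BJ)/def2-SVP in the gas phase that comes to 36.3 kcal/mol, and here set against B3LYP-D3(BJ)/def2-SVP, ωB97X-D/def2-TZVP//B3LYP-D3(BJ)/def2-SVP raises the barrier, counted from the reactant at its lowest located minimum, by 5.9 kcal/mol, both in electronic energy in the gas phase.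

Two single points remain in the basis set of the geometry. One of them returns a barrier in electronic energy above the reactant at its lowest located minimum at M06-2X/def2-SVP//B3LYP-D3(BJ)/def2-SVP in the gas phase that comes to 39.5 kcal/mol; set against B3LYP-D3(BJ)/def2-SVP, M06-2X/def2-SVP//B3LYP-D3(BJ)/def2-SVP raises the barrier, counted from the reactant at its lowest located minimum, by 9.1 kcal/mol, both in electronic energy in the gas phase. For the other the calculation gives a barrier in electronic energy above the reactant at its lowest located minimum at ωB97M-V/def2-SVP//B3LYP-D3(BJ)/def2-SVP in the gas phase that comes to 39.1 kcal/mol, and set against B3LYP-D3(BJ)/def2-SVP, ωB97M-V/def2-SVP//B3LYP-D3(BJ)/def2-SVP raises the barrier, counted from the reactant at its lowest located minimum, by 8.7 kcal/mol, both in electronic energy in the gas phase.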